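At the reactant end of the path, before any bond has started to change, there are two intact molecules. The reaction as drawn is `c1coc([CH2:3][OH:9])n1.C[CH:7]=[O:1]>>c1coc([CH:3]=[O:9])n1.C[CH2:7][OH:1]`. As drawn, from left to right, this step is an uncatalysed transfer of two hydrogens from an alcohol to a carbonyl group.

The alcohol is `[OH:9][CH2:3]c1ncco1`. Its ring is an oxazole: five ring atoms, three of them carbon, one oxygen and one nitrogen. The side chain sits on the ring carbon that stands between the ring oxygen and the ring nitrogen, and it is a single carbon, C3. As drawn, C3 carries the ring, two hydrogens, one of which is H3, and a hydroxyl group whose oxygen is O9 and whose hydrogen is H9. The other partner is `C[CH:7]=[O:1]`, acetaldehyde. Its carbonyl carbon, C7, carries a methyl group and one hydrogen, and it is double-bonded to O1.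

Now the bonds, read straight off the two sides of the drawing. In the alcohol, H3-C3 breaks and O9-H9 breaks. At the carbonyl group, H3-C7 forms and H9-O1 forms. One hydrogen therefore passes from carbon to carbon, and the other passes from oxygen to oxygen. C3-O9 rises to a double bond, and C7-O1 drops to a single bond. All six changes belong to the same step.

At the product end, C3 is the carbonyl carbon of `[O:9]=[CH:3]c1ncco1`. It stays on the same ring carbon and carries one hydrogen. C7 has become the carbinol carbon of `C[CH2:7][OH:1]`, ethanol: it carries the methyl group, its original hydrogen, the former H3 and O1, and O1 now carries the former H9. The partner with the ring ends as an aldehyde, and acetaldehyde ends as an alcohol. Each side of the drawing therefore holds one alcohol and one aldehyde. What tells the two sides apart is the group on the reacting carbons: the oxazole ring on C3 and the methyl group on C7.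

Energies are electronic, at B3LYP-D3(BJ)/def2-SVP in the gas phase, counted from the complex of the two partners; how far a bond has come means the share made of its change in Wiberg bond order between the path's two ends. 33.7 kcal/mol up to the saddle point, +4.2 kcal/mol from end to end of the path. The saddle point in numbers: H3-C7 1.35 Å (bond order 0.45), H9-O1 1.19 Å (bond order 0.43), H3-C3 1.35 Å (bond order 0.46) and O9-H9 1.19 Å (bond order 0.44). There the four forming and breaking bonds have come 48% of their way on the mean; in its class, 93 steps computed alike, the median is 51% and eight of ten lie between 48% and 53%: this step lies at the lower edge of that span, within a point of its end. Cut in two at their median reaction energy, +5.8 kcal/mol, these steps part so: the less uphill half has its saddle points at a median of 50%, the other half at 52%: in this class the bonds have come less far at the saddle points of the less uphill steps; this step is of the less uphill half. Taken class by class, 154 classes computed alike: the classes' saddle points lie at a median of 26% in the third with the most downhill median reaction energies (-108.0 kcal/mol to -35.0 kcal/mol), 39% in the middle third, 51% in the third at the uphill end (-10.0 kcal/mol to +38.3 kcal/mol); this step's class, at +5.8 kcal/mol, belongs to the last third; for related steps textbooks know this direction, the more downhill the earlier the saddle point, as the Hammond postulate. A next step of this step's class has 3 points to allow for around the class's median: eight of ten or more of its steps keep within that; less far the less uphill that next step is.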